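`C[C@@H:8]1[O:9][CH:2]=[C:4]1c1ccc([N+](=O)[O-])cc1`

The bonds to be made and broken are read off the labels on O9, C8, C2 and C4 in `C[C@@H:8]1[O:9][CH:2]=[C:4]1c1ccc([N+](=O)[O-])cc1>>C/[CH:8]=[C:4](/c1ccc([N+](=O)[O-])cc1)[CH:2]=[O:9]`. As drawn, from left to right, this step is a four-electron ring opening of a 2H-oxete.

As a bench chemist I start with the bookkeeping. O9-C8 breaks. O9-C2 rises to a double bond. C4-C8 rises to a double bond. C2-C4 drops to a single bond. One bond is cut, and the other three pairs of atoms stay joined. Among these four atoms, the reactant has one double bond and the product has two. No atom is gained or lost and no hydrogen moves, so reactant and product are isomers.

The starting material has a four-membered ring of one oxygen and three carbons. Going round it by label, C8 is joined to O9, O9 to C2, C2 to C4, and C4 back to C8. The ring double bond lies between C2 and C4, and O9 links that alkene carbon C2 to the saturated carbon C8.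

Next I check what each reacting atom carries. C8 bears a methyl group and one hydrogen, and it is the one stereocentre of the molecule. C2 bears one hydrogen and no other group. C4 bears no hydrogen; its substituent is a benzene ring with a nitro group para to the point of attachment. That aryl group therefore stands directly on a reacting atom, and it is next to both C2 and C8. O9 carries nothing beyond its two ring bonds.

In the product the ring is gone, and an open chain runs from the methyl group through C8, C4 and C2 to O9. C2 and O9 now make an aldehyde group, and the hydrogen on C2 is the one it had in the reactant. C8 and C4 make a carbon-carbon double bond. C8 keeps its methyl group and its hydrogen, but it is now an alkene carbon and no longer a stereocentre. C4 keeps the nitrophenyl group and carries the aldehyde carbon C2. The nitro group and the benzene ring come through the step unchanged.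

At B3LYP-D3(BJ)/def2-SVP in the gas phase: electronic energies, counted from the minimum at the reactant end of the path; a bond's progress is the share made of its change in Wiberg bond order between the path's two ends. 27.6 kcal/mol is the barrier, -19.7 kcal/mol the reaction energy. The saddle point has O9-C8 at 2.06 Å (bond order 0.45). At the saddle point the breaking bond has come 54% of its way; its class, 209 steps computed alike, has a median of 48%, with eight of ten from 45% to 57%: this step lies inside that span. Cut in two at their median reaction energy, -27.6 kcal/mol, these steps part so: the more downhill half has its saddle points at a median of 48%, the other half at 50%: 2 points apart, the more downhill half the less far along, but step by step the tie is weak (a correlation of +0.23 between reaction energy and progress; under +0.50): in this class the two halves do not part clearly; this step is of the less downhill half. Its class beside two others computed alike, in the order of their median reaction energies; each gives that median and the median of how far the bonds have come at the saddle points: 158 steps of the kind a 1,3-dipolar cycloaddition of an azimine to an alkyne: -51.5 kcal/mol, 30%; this step's own class, 209 steps: -27.6 kcal/mol, 48%; 34 steps of the kind a [2+2] cycloreversion of a beta-lactam to an alkene and an isocyanate: +13.8 kcal/mol, 66%. Within 9 points of the median of this step's class: there lie eight of ten or more of its steps, and so much a next step of the class has to allow for.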